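`[CH2:2]=[CH:7][CH:4]=[CH2:9].COC(=O)[C:5](SC)=[CH2:3]`

What exactly is "the barrier" of this step, when one saddle point can be quoted as several different numbers?

Look first at the ring of six reacting atoms, C2, C3, C5, C9, C4 and C7, in `[CH2:2]=[CH:7][CH:4]=[CH2:9].COC(=O)[C:5](SC)=[CH2:3]>>COC(=O)[C@:5]1(SC)[CH2:9][CH:4]=[CH:7][CH2:2][CH2:3]1`. The step drawn here, read from left to right, is a Diels-Alder reaction. Two new bonds close the ring, C2-C3 and C9-C5, while C7-C4 rises to a double bond and C2-C7, C4-C9 and C3-C5 each drop to a single bond. The transition state is exo. So there is one saddle point to place, and your question divides in two. Which kind of energy is quoted, and from which zero is it counted?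

We need a convention before any number. Here the level is ωB97M-V/def2-TZVP//B3LYP-D3(BJ)/def2-SVP in the gas phase, energies are told in electronic energy and a barrier is measured from the separated molecules, save where something else is named. For the bare electronic energy, the calculation gives a 17.0 kcal/mol barrier at ωB97M-V/def2-TZVP//B3LYP-D3(BJ)/def2-SVP in the gas phase, in electronic energy, above the separated molecules. Next on the ladder stands an 18.8 kcal/mol barrier at ωB97M-V/def2-TZVP//B3LYP-D3(BJ)/def2-SVP in the gas phase, in electronic energy with zero-point energy, above the separated molecules. Then comes an 18.0 kcal/mol barrier at ωB97M-V/def2-TZVP//B3LYP-D3(BJ)/def2-SVP in the gas phase, in enthalpy, above the separated molecules.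

Now a definition, since the next rung needs one: the free energy of activation is the Gibbs energy of the saddle point minus that of the starting point, at a stated temperature and standard state. This rung carries a 31.6 kcal/mol barrier at ωB97M-V/def2-TZVP//B3LYP-D3(BJ)/def2-SVP in the gas phase, in free energy (harmonic, 1 atm), above the separated molecules. The treatment of the low modes is a further choice, and it brings a 32.0 kcal/mol barrier at ωB97M-V/def2-TZVP//B3LYP-D3(BJ)/def2-SVP in the gas phase, in free energy (low modes after Grimme, 1 atm), above the separated molecules. The standard state comes at the end of the ladder, with a 29.7 kcal/mol barrier at ωB97M-V/def2-TZVP//B3LYP-D3(BJ)/def2-SVP in the gas phase, in free energy (harmonic, 1 M), above the separated molecules beside a 30.1 kcal/mol barrier at ωB97M-V/def2-TZVP//B3LYP-D3(BJ)/def2-SVP in the gas phase, in free energy (low modes after Grimme, 1 M), above the separated molecules.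

So far every count began at the separated molecules. The two partners also form a complex, and that minimum is a starting point of its own. From there the calculation finds an 18.1 kcal/mol barrier at ωB97M-V/def2-TZVP//B3LYP-D3(BJ)/def2-SVP in the gas phase, in electronic energy, above the complex of the two partners. The same zero also carries a 22.7 kcal/mol barrier at ωB97M-V/def2-TZVP//B3LYP-D3(BJ)/def2-SVP in the gas phase, in free energy (harmonic, 1 atm), above the complex of the two partners. The distance between the two zeros can be stated directly as well. Counted from the complex of the two partners the barrier in electronic energy at B3LYP-D3(BJ)/def2-SVP in the gas phase is 2.8 kcal/mol higher than counted from the separated molecules. The depth of the complex is no sharp number here: in a double-zeta basis close partners borrow each other's basis functions, and that lowers both the complex and the transition state by a few kcal/mol against the separated molecules.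

Where does the step lead? It ends in the ring of `COC(=O)[C@]1(SC)CC=CCC1`. The step shows a -43.3 kcal/mol reaction energy at B3LYP-D3(BJ)/def2-SVP in the gas phase, in electronic energy, between the minima at the two ends of the path. The path closes with a -45.3 kcal/mol reaction energy at ωB97M-V/def2-TZVP//B3LYP-D3(BJ)/def2-SVP in the gas phase, in electronic energy, between the minima at the two ends of the path.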